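A: The forecaster had the structures, the bonds that change, the level, the medium and the question in front of it; it had no number from the calculation. The step as drawn is `N#CC[C:1]1=[C:8](F)[C:6](=[O:7])[C:2](=[O:4])[O:9]1>>N#CC[C:1]([C:8](F)=[C:6]=[O:7])=[O:9].[C-:2]#[O+:4]`.

B: What is going on in that drawing?

A: The step drawn here, read from left to right, is a loss of carbon monoxide from a furan-2,3-dione to an alpha-oxoketene.

B: Walk me through the atoms.

A: The ring has five members: C1, C8, C6, C2 and O9. C1 carries the cyanomethyl group, C8 carries fluorine, and C6 and C2 each carry a carbonyl oxygen, O7 and O4. Two bonds break, O9-C2 and C2-C6, and C2 leaves with O4 as carbon monoxide. What stays behind is an open chain. O9-C1 rises to a double bond, C8-C1 drops to a single bond, and C6-C8 rises to a double bond, which gives the ketene end at C6 and O7; in the departing carbon monoxide, C2-O4 rises to a triple bond.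

B: Of the two breaking bonds, which one should give way more readily?

A: The forecaster reasoned that C2-C6 would be the weaker bond. It argued that two electron-poor carbonyl carbons joined directly would make a long, polarised single bond. Stretching that bond should let C6 begin to develop ketene character with O7. The forecaster expected the ring oxygen to keep donating into the departing carbonyl until late. It concluded that C2-C6 would be well extended at the transition state and O9-C2 only moderately lengthened.

B: What did it make of the height of the climb and the look of the transition state?

A: The forecaster judged that this step would need heating and would not be severe. It reasoned that one bond would be largely broken and the other only partly broken at the transition state. The ketene geometry would still be forming there. The forecaster concluded that the transition state would be central.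

B: Then on to the calculation. How high does the path go?

A: Unless something else is named, barriers are counted from the reactant at its lowest located minimum and given in electronic energy, in the gas phase, at ωB97X-D/def2-TZVP//B3LYP-D3(BJ)/def2-SVP. For the whole step the calculation finds a 20.6 kcal/mol reaction energy between the separate, relaxed molecules of the two sides, in electronic energy at ωB97X-D/def2-TZVP//B3LYP-D3(BJ)/def2-SVP in the gas phase. For the climb itself the path has a barrier that comes to 30.4 kcal/mol above the reactant at its lowest located minimum, in electronic energy at ωB97X-D/def2-TZVP//B3LYP-D3(BJ)/def2-SVP in the gas phase. The blind forecast of 30.0 kcal/mol for the barrier in electronic energy above the reactant at its lowest located minimum at ωB97X-D/def2-TZVP//B3LYP-D3(BJ)/def2-SVP in the gas phase lies 0.4 kcal/mol under the calculated value and counts as a hit.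

B: What about the bond between the two carbonyl carbons?

A: We start with C2-C6 measuring 1.56 Å at the reactant end of the path, and next comes C2-C6 measuring 2.09 Å at the transition state. The forecast of 2.10 Å for C2-C6 is 0.01 Å longer than the calculated value and counts as a hit.

B: And the ring oxygen's bond to the departing carbon?

A: On that side we have O9-C2 measuring 1.39 Å at the reactant end of the path, and then O9-C2 measuring 2.21 Å at the transition state. The forecast of 1.70 Å for O9-C2 is 0.51 Å shorter than the calculated value.

B: What do the bond orders add to those lengths?

A: Charges are IAO charges and bond orders are Wiberg bond orders in the IAO basis, at B3LYP-D3(BJ)/def2-SVP. The bond order of O9-C2 at the transition state, 0.17, is smaller than that of C2-C6, 0.34. In the departing unit the calculation has a bond order of 2.45 for C2-O4 at the transition state. In the part that becomes the open chain there is a bond order of 1.65 for O9-C1, beside a bond order of 1.40 for C6-C8.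

B: How far has each breaking bond come, and in what sequence?

A: O9-C2 has covered 83% of the way to its product bond order, and C2-C6 has covered 61% of the way to its product bond order. Along the path O9-C2 changes before C2-C6. The blind forecast that C2-C6 would give way ahead of O9-C2 does not hold. The path runs in one stage, with a synchronicity of 0.85 at the transition state.

B: Where does that place the transition state on the path?

A: On average the two breaking bonds stand at 72% of their change in bond order at the transition state. The blind forecast that the transition state would be central does not hold: the transition state is late.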